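The question is how high the barrier of the step below reads at each of three levels of theory, and what reaction energy goes with it.

The structures as drawn are `CC/[C:4](=[N:9]\C(C)C)[N:6](C)[C:1](C)=O>>CC/[C:4]([N:9](C(C)C)[C:1](C)=O)=[N:6]\C`. On the left, C4 carries an ethyl group and is bonded to two nitrogens. N9 carries an isopropyl group and is double-bonded to C4. N6 carries a methyl group and an acetyl group, whose carbonyl carbon is C1. On the right, the acetyl group stands on N9, beside the isopropyl group, and N6 carries its methyl group alone. The two nitrogens have swapped roles, and the ethyl group stays on C4. One bond forms and one breaks: C1-N9 forms, and C1-N6 breaks. In the same step, C4-N9 drops to a single bond and N6-C4 rises to a double bond. As drawn, from left to right, this step is a 1,3-shift of an acyl group between the two nitrogens of an amidine.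

The saddle point and the minima on both sides were optimised at B3LYP-D3(BJ)/def2-SVP. Every other level here is a single point on those structures. How high is the barrier at the level of the optimisation? What do the single points give, and how large is the shift?

Energies are given in electronic energy at B3LYP-D3(BJ)/def2-SVP in the gas phase and a barrier is counted from the reactant at its lowest located minimum, unless something else is named. For this step the calculation finds a barrier of 30.4 kcal/mol at B3LYP-D3(BJ)/def2-SVP in the gas phase, in electronic energy, above the reactant at its lowest located minimum. Between the two ends of the path it has a reaction energy of 3.1 kcal/mol at B3LYP-D3(BJ)/def2-SVP in the gas phase, in electronic energy, between the reactant and the product, each at its lowest located minimum.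

The next level keeps the basis set of the optimisation and changes the functional. Its single points give a barrier of 29.4 kcal/mol at ωB97X-D/def2-SVP//B3LYP-D3(BJ)/def2-SVP in the gas phase, in electronic energy, above the reactant at its lowest located minimum. For the two ends of the path they yield a reaction energy of 2.8 kcal/mol at ωB97X-D/def2-SVP//B3LYP-D3(BJ)/def2-SVP in the gas phase, in electronic energy, between the reactant and the product, each at its lowest located minimum.

The remaining level differs from that of the optimisation in both functional and basis set. Here the step has a barrier of 28.3 kcal/mol at PBE0-D3(BJ)/def2-TZVP//B3LYP-D3(BJ)/def2-SVP in the gas phase, in electronic energy, above the reactant at its lowest located minimum. The two ends of the path are separated by a reaction energy of 3.3 kcal/mol at PBE0-D3(BJ)/def2-TZVP//B3LYP-D3(BJ)/def2-SVP in the gas phase, in electronic energy, between the reactant and the product, each at its lowest located minimum. From B3LYP-D3(BJ)/def2-SVP to PBE0-D3(BJ)/def2-TZVP//B3LYP-D3(BJ)/def2-SVP the barrier, counted from the reactant at its lowest located minimum, falls by 2.1 kcal/mol; both barriers are in electronic energy in the gas phase.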